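Two bonds have to be made in `Cl[C:5]#[N+:4][O-:3].CC(C)(C)[C:6]#[CH:7]>>CC(C)(C)[c:6]1[o:3][n:4][c:5](Cl)[cH:7]1`: C5-C7 and O3-C6. And what has to be broken? As drawn, no atom loses a neighbour. Look at the two ends that meet. C5 carries the chlorine and is bonded to N4, and N4 is bonded to O3. C6 carries the tert-butyl group, and C7 carries the one hydrogen of the alkyne. O3 reaches C6 and C5 reaches C7, so a ring closes. C5-N4 and C7-C6 are drawn triple on the left, and on the right both stand inside that ring.

As drawn, from left to right, this step is a 1,3-dipolar cycloaddition of a nitrile oxide to an alkyne.

Where does the geometry come from? The saddle point and the minima on both sides were optimised at B3LYP-D3(BJ)/def2-SVP in the gas phase, and at the saddle point the reacting atoms form a ring of five atoms. Every other level here is a single point on those geometries. That leaves you two questions. How high is the barrier at each level? And how far does each number stand from the one at the geometry's own level?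

Here the level is B3LYP-D3(BJ)/def2-SVP in the gas phase, energies are told in electronic energy and a barrier is measured from the separated molecules, save where something else is named. Start with the geometry's own level, where the calculation has a barrier that comes to 4.5 kcal/mol above the separated molecules, in electronic energy at B3LYP-D3(BJ)/def2-SVP in the gas phase. Now take the single points, one at a time. The first brings a barrier that comes to 10.0 kcal/mol above the separated molecules, in electronic energy at B3LYP/def2-SVP//B3LYP-D3(BJ)/def2-SVP in the gas phase. The second brings a barrier that comes to 7.8 kcal/mol above the separated molecules, in electronic energy at B3LYP/6-31G(d)//B3LYP-D3(BJ)/def2-SVP in the gas phase. The third brings a barrier that comes to 9.6 kcal/mol above the separated molecules, in electronic energy at ωB97X-D/6-311+G(d,p)//B3LYP-D3(BJ)/def2-SVP in the gas phase.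

What about the two ends of the path? For the geometry's own level, you read a reaction energy of -93.5 kcal/mol between the separate, relaxed molecules of the two sides, in electronic energy at B3LYP-D3(BJ)/def2-SVP in the gas phase. Taking the single points in the same order, you have a reaction energy of -87.8 kcal/mol between the separate, relaxed molecules of the two sides, in electronic energy at B3LYP/def2-SVP//B3LYP-D3(BJ)/def2-SVP in the gas phase. Next stands a reaction energy of -93.6 kcal/mol between the separate, relaxed molecules of the two sides, in electronic energy at B3LYP/6-31G(d)//B3LYP-D3(BJ)/def2-SVP in the gas phase. The third is a reaction energy of -96.3 kcal/mol between the separate, relaxed molecules of the two sides, in electronic energy at ωB97X-D/6-311+G(d,p)//B3LYP-D3(BJ)/def2-SVP in the gas phase.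

Now go back to the barrier and set each single point beside the geometry's own level, in the order you have just used. For the first, set against B3LYP-D3(BJ)/def2-SVP, B3LYP/def2-SVP//B3LYP-D3(BJ)/def2-SVP raises the barrier, counted from the separated molecules, by 5.5 kcal/mol; both barriers are in electronic energy in the gas phase. For the second, set against B3LYP-D3(BJ)/def2-SVP, B3LYP/6-31G(d)//B3LYP-D3(BJ)/def2-SVP raises the barrier, counted from the separated molecules, by 3.3 kcal/mol; both barriers are in electronic energy in the gas phase. And for the third, set against B3LYP-D3(BJ)/def2-SVP, ωB97X-D/6-311+G(d,p)//B3LYP-D3(BJ)/def2-SVP raises the barrier, counted from the separated molecules, by 5.1 kcal/mol; both barriers are in electronic energy in the gas phase.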